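`CO[C:7](=[CH2:3])[O:8][CH2:9][C:5](C(=O)N(C)C)=[CH2:6]`

In both reactions the same six atoms react, linked in one chain: C3 and C7 of one carbon-carbon double bond, then O8 and C9, then C5 and C6 of the other double bond. C3-C6 forms and O8-C9 breaks. C7-O8 rises to a double bond, C9-C5 rises to a double bond, C3-C7 drops to a single bond and C5-C6 drops to a single bond. The methoxy group stays on C7 in both. With labels, the dimethylcarbamoyl member is drawn as `CO[C:7](=[CH2:3])[O:8][CH2:9][C:5](C(=O)N(C)C)=[CH2:6]>>CO[C:7]([CH2:3][CH2:6][C:5](C(=O)N(C)C)=[CH2:9])=[O:8]`, and the pentafluoroethyl member starts from `CO[C:7](=[CH2:3])[O:8][CH2:9][C:5](C(F)(F)C(F)(F)F)=[CH2:6]`.

One thing differs: the group on C5, dimethylcarbamoyl in one member and pentafluoroethyl in the other. C5 neither gains nor loses a neighbour as drawn. It stands next to C6, which takes the new bond, and next to C9, which gives up its bond to O8. The group itself takes no part in the bond changes.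

What does the exchange of this one group do to the barrier? For the energies, unless something else is named, an energy here is an electronic energy at ωB97M-V/def2-TZVP on geometries from B3LYP-D3(BJ)/def2-SVP in the gas phase, and a barrier is counted from the reactant at its lowest located minimum. The calculation arrives at a barrier for the dimethylcarbamoyl member of 21.8 kcal/mol in electronic energy above the reactant at its lowest located minimum at ωB97M-V/def2-TZVP//B3LYP-D3(BJ)/def2-SVP in the gas phase. For the other group it arrives at a barrier for the pentafluoroethyl member of 22.8 kcal/mol in electronic energy above the reactant at its lowest located minimum at ωB97M-V/def2-TZVP//B3LYP-D3(BJ)/def2-SVP in the gas phase. Set side by side, the barrier in electronic energy above the reactant at its lowest located minimum at ωB97M-V/def2-TZVP//B3LYP-D3(BJ)/def2-SVP in the gas phase of the pentafluoroethyl member lies 1.1 kcal/mol above that of the dimethylcarbamoyl member.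

Next come the transition states of the two members. By bond order is meant the Wiberg bond order in the IAO basis, by charge the IAO charge, at B3LYP-D3(BJ)/def2-SVP. Each member's six reacting atoms form a ring in a chair shape. The group stands beside C6. How far has C3-C6 come at the transition state? The group also stands beside C9. How far has O8-C9 come, and is it level with C3-C6? O8-C9 and C3-C6 are about equally far along at the transition state of the dimethylcarbamoyl member. Beyond those two bonds, what of the charges on the reacting atoms and the evenness of the change? Across the pair, the two members are about the same in the mean share of their change in bond order that the two forming and breaking bonds have made, the charge on C3, the charge on O8, the charge on C9, the charge on C6 and the synchronicity, all at the transition state. Along the path, the transition state is early in both members.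

Where does each step end? Both products carry the ester group on C7, with C9 now a methylene end of the double bond to C5. Between reactant and product, the reaction energy in electronic energy between the separate, relaxed molecules of the two sides at ωB97M-V/def2-TZVP//B3LYP-D3(BJ)/def2-SVP in the gas phase for the dimethylcarbamoyl member, -39.1 kcal/mol, is lower than that for the pentafluoroethyl member, -36.5 kcal/mol. One last pair of barriers stands beside these: the barrier in electronic energy above the reactant at its lowest located minimum at B3LYP-D3(BJ)/def2-SVP in the gas phase for the pentafluoroethyl member, 19.8 kcal/mol, is higher than that for the dimethylcarbamoyl member, 18.0 kcal/mol.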